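Start with what sits on and next to the reacting atoms in the reaction as drawn: `COC/[CH:2]=[CH:3]\[CH:5]=[CH:8]/[CH:7]=[C:4]=O>>COC[C@H:2]1[CH:3]=[CH:5][CH:8]=[CH:7][C:4]1=O`. As drawn, from left to right, this step is a six-electron ring closure of a dienylketene to a cyclohexa-2,4-dienone.

What do you find at the two ends of the chain? At one end stands C2, which carries a hydrogen and a methoxymethyl group, a methylene joined through oxygen to a methyl group. It is double-bonded to C3. At the other end stands C4, the ketene carbon, which bears no hydrogen: it is double-bonded to C7 on one side and to its oxygen on the other. How many atoms lie between these two ends? Four: C3, C5, C8 and C7, each with one hydrogen and no further group. Read along the chain and you see double and single bonds alternating from C2 all the way to C4, with the carbon-oxygen double bond at the far end.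

Now, which bonds change? You can work that out by joining the two ends. C4-C2 forms, and this is the one new bond of the step. C3-C2 drops to a single bond, C8-C5 drops to a single bond, and C4-C7 drops to a single bond. C5-C3 rises to a double bond, and C7-C8 rises to a double bond. The carbon-oxygen bond is drawn double on both sides.

What is new in the product? It has a six-membered carbon ring, closed by C4-C2. C2 now bears its hydrogen and the methoxymethyl group as a saturated stereocentre, and C4 is a ring ketone carbon.

Counted from the reactant at its lowest located minimum; in this class one molecule passes through the saddle point; all at B3LYP-D3(BJ)/def2-SVP, geometries and harmonic frequencies too, as an ideal gas at 298.15 K and 1 atm. A Gibbs free energy of activation adds to the electronic barrier the changes in zero-point energy, thermal enthalpy and, times minus the temperature, entropy. A correction of +2.2 kcal/mol leads from 13.7 kcal/mol in electronic energy to 15.9 kcal/mol in free energy. By itself the entropy term is +3.2 kcal/mol: on one molecule's way to the saddle point, translation and nearly all rotation stay as they were. 66 reactions counted for the class: a median correction of +1.3 kcal/mol, four in five between +0.7 kcal/mol and +2.1 kcal/mol; here it lies over that range. Among these reactions a correction of +1.3 kcal/mol brought the electronic barrier to the one in free energy, within a margin of 0.8 kcal/mol, in at least four cases in five. For this reaction the sum is 15.0 kcal/mol, the computed barrier 15.9 kcal/mol: a gap of 0.9 kcal/mol, outside the margin.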